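`CO/[CH:1]=[CH:2]/[CH:6]=[CH:7]/C.N#C[C:5]#[CH:4]`

At the saddle point the reacting atoms C1, C2, C6, C7, C4 and C5 form a ring of six atoms, and every bond that changes in this step lies in that ring. The case is the addition of the alkyne `C#CC#N` to the diene `C/C=C/C=C/OC`, written with labels as `CO/[CH:1]=[CH:2]/[CH:6]=[CH:7]/C.N#C[C:5]#[CH:4]>>CO[C@@H:1]1[CH:2]=[CH:6][C@H:7](C)[CH:4]=[C:5]1C#N`. C1 carries the methoxy group and C7 the methyl group; C5 carries the cyano group and C4 a hydrogen. Two bonds form: C7-C4 closes between the methyl-bearing end of the diene and the unsubstituted alkyne carbon, and C1-C5 closes between the methoxy-bearing end and the cyano-bearing carbon. Within the diene, C7-C6 drops to a single bond, C2-C1 drops to a single bond, and C6-C2 rises to a double bond; in the alkyne, C4-C5 drops from a triple to a double bond. The product `CO[C@@H]1C=C[C@H](C)C=C1C#N` is a cyclohexadiene with the methoxy and cyano groups on neighbouring ring carbons.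

The saddle point and the minima on both sides were optimised at B3LYP-D3(BJ)/def2-SVP in the gas phase; each further level enters as a single point on those structures. Two questions are then open. By how much does the barrier of this step differ when the energy is taken at another level? And what is its value at each one?

On conventions, what follows is electronic energy at B3LYP-D3(BJ)/def2-SVP in the gas phase wherever nothing else is named, with each barrier counted from the separated molecules.

The shifts come before the values, and the four further levels are taken one by one, in the order that their names suggest. To begin the series, in electronic energy in the gas phase, the change from B3LYP-D3(BJ)/def2-SVP to B3LYP/6-31G(d)//B3LYP-D3(BJ)/def2-SVP raises the barrier, counted from the separated molecules, by 8.0 kcal/mol. Next in the series, in electronic energy in the gas phase, the change from B3LYP-D3(BJ)/def2-SVP to B3LYP-D3(BJ)/def2-TZVP//B3LYP-D3(BJ)/def2-SVP raises the barrier, counted from the separated molecules, by 2.9 kcal/mol. Turning to the next name, in electronic energy in the gas phase, the change from B3LYP-D3(BJ)/def2-SVP to PBE0-D3(BJ)/def2-SVP//B3LYP-D3(BJ)/def2-SVP lowers the barrier, counted from the separated molecules, by 1.7 kcal/mol. For the remaining level, in electronic energy in the gas phase, the change from B3LYP-D3(BJ)/def2-SVP to ωB97M-V/def2-TZVP//B3LYP-D3(BJ)/def2-SVP raises the barrier, counted from the separated molecules, by 7.4 kcal/mol.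

What these four statements cover is one saddle point and five levels, nothing beyond that. The values themselves are given in the same order, beginning with the level of the geometry.

For this addition the barrier in electronic energy above the separated molecules in the gas phase, always with the saddle point and the minima on both sides as optimised at B3LYP-D3(BJ)/def2-SVP, comes to 9.3 kcal/mol at B3LYP-D3(BJ)/def2-SVP, 17.3 kcal/mol at B3LYP/6-31G(d), 12.2 kcal/mol at B3LYP-D3(BJ)/def2-TZVP, 7.7 kcal/mol at PBE0-D3(BJ)/def2-SVP and 16.7 kcal/mol at ωB97M-V/def2-TZVP.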